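Start at the piperazine ring of `O(c1c[c:9]([O:2]C)[c:1](-[c:3]2[c:4]3c(nc([n:6]2)N2CCNCC2)ccc[cH:8]3)[c:5]([O:7]C)c1)C`, case A. Its ring nitrogen sits on a carbon of a quinazoline core. Step from that carbon through N6 to C3, and you stand at the end of the bond that matters, for C3 is bonded to C1 of a trimethoxyphenyl ring. The benzene half of the quinazoline hangs off the far side of the pyrimidine ring, and you will meet it again at C4.

Now take `c1(=O)c2[n:14]([c:16]([n:17]c2n(C)c(n1C)=O)-[c:12]1[c:13](cc(c[cH:15]1)N(C)C)[O:18]C)-[c:10]1cc(cc(F)c1)F`, case B, and start at its dimethylamino group. Cross the benzene ring to the carbon opposite, C12, which is bonded to C16. That carbon belongs to the imidazole ring of a xanthine core, whose other ring carries a pair of carbonyl groups and a pair of methyl groups on nitrogen.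

OrbMol v2 (a neural network potential) supplied both energies and geometries. Each axis is a single bond from a benzene ring to a carbon of an aromatic ring with nitrogen in it, and every bond stays in place from start to end.

What do the two share? The step, each time, is a biaryl-type turn through the plane. What differs at the axis? The partner of the benzene ring is a pyrimidine ring in case A and an imidazole ring in case B. Which atoms flank each axis? Next to the axis of case A, C5 bears a methoxy group, C9 bears a methoxy group, N6 is bare and C4 belongs to a fused ring. Next to the axis of case B, C13 bears a methoxy group, C15 bears a hydrogen, N14 bears an aryl ring and N17 is bare.

Follow case A first, and keep your eye on each pair of atoms that must slide past one another. Going through the plane brings C9 of case A past N6 and C5 past C4. The twist about C1-C3 of case A is about 70° in the form it leaves, 15° at the transition state and about 75° in the form it reaches. Where C9 of case A passes N6, O2···N6 closes to 2.47 Å at the saddle, and at the saddle point, where C5 of case A meets C4, O7···H8 is down to 2.00 Å. In the form it leaves C1-C3 of case A is 1.49 Å, at the transition state 1.51 Å, in the form it reaches 1.49 Å.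

The potential aims to copy ωB97M-V with def2-TZVPD.

Now turn to case B and run the same walk. In the flat form of case B C13 lines up with N17, and C15 with N14. The twist about C12-C16 of case B is about 65° in the form it leaves, 0° at the transition state and about 65° in the form it reaches. Where C13 of case B passes N17, the nearest approach is O18···N17 at 2.62 Å, and where C15 of case B passes N14, the nearest approach is H15···C10 at 2.25 Å. C12-C16 of case B stays at 1.47 Å throughout. What else moves along the way? The group joined through N14-C10 of case B turns as well.

What does each turn cost? Counting starts at the starting minimum, with gas-phase electronic energy. You find a barrier of 25.6 kcal/mol for case A and a 6.4 kcal/mol barrier for case B. One starting conformer of each molecule was followed. End minus start of case A comes to 0.1 kcal/mol, and the two count as level. A single way over the top was computed per molecule, and others may exist. The end minus the start of case B comes to 0.1 kcal/mol, and the two count as level. Case B passes over a barrier 19.2 kcal/mol lower than that of case A. Now look back at the ends of your walks, where case A holds its piperazine ring and case B holds its dimethylamino group, its xanthine carbonyl groups and its difluorophenyl ring. The molecules differ in more than the groups next to the axis.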